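In `[CH:9]#[N+:3][NH-:8].Fc1ccc([C:7]#[CH:6])cc1>>Fc1ccc(-[c:7]2[nH:8][n:3][cH:9][cH:6]2)cc1`, C9-C6 and N8-C7 are the two bonds that have to be made. The step drawn here, read from left to right, is a 1,3-dipolar cycloaddition of a nitrile imine to an alkyne.

What has to be broken? Nothing outright. C9-N3 and C6-C7 are each a triple bond on the left of the arrow and a ring bond on the right, where neither remains triple. N3-N8 joins the same two nitrogens on both sides.

What does the nitrile imine `[CH:9]#[N+:3][NH-:8]` bring? It is a chain of three atoms, C9, N3 and N8, with N3 in the middle. C9, at one end, bears one hydrogen and is tied to N3 by the triple bond. N3 carries the formal positive charge and bears no hydrogen. N8, at the other end, is joined to N3 by a single bond, carries the formal negative charge and bears one hydrogen. Hydrogen is the only substituent at either end of the chain.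

What does the other molecule bring? `Fc1ccc([C:7]#[CH:6])cc1` holds the triple bond C6-C7. C6 is the end of the alkyne and bears one hydrogen. C7 bears a phenyl ring with fluorine para to the alkyne.

Which end joins which? C9 joins C6, the carbon with the hydrogen, and N8 joins C7, the carbon with the phenyl ring.

What is new in `Fc1ccc(-[c:7]2[nH:8][n:3][cH:9][cH:6]2)cc1`? A ring of five atoms, running C7, N8, N3, C9, C6, with the fluorophenyl group on C7, one hydrogen each on N8, C9 and C6, none on N3, and no formal charges.

Geometries from B3LYP-D3(BJ)/def2-SVP; on them electronic energies in the gas phase, barriers from the separated molecules. This step's barrier reads 5.6 kcal/mol at B3LYP-D3(BJ)/def2-SVP and 8.9 kcal/mol at ωB97M-V/def2-TZVP, a move by +3.3 kcal/mol. Eight of ten of the 103 steps of its class computed alike show a move between +2.6 kcal/mol and +4.8 kcal/mol, with a median of +3.5 kcal/mol: this step lies inside that span. For a next step of this class computed alike: add the class's median to the barrier at B3LYP-D3(BJ)/def2-SVP and allow for 1.3 kcal/mol: so near the sum came to the barrier at ωB97M-V/def2-TZVP in eight of ten or more of these steps. For this step too the sum came within the allowance: 9.1 kcal/mol, 0.2 kcal/mol from its barrier at ωB97M-V/def2-TZVP.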